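How high is the barrier for `CN(C)C(=O)[C@@H:10]1[CH:5]=[CH:6][CH2:9][CH:2]=[CH:4]1>>CN(C)C(=O)[c:10]1[cH:5][cH:6][cH:9][cH:2][cH:4]1.[H][H]`, and what does its transition state look like?

At first sight the forecaster pictured six electrons moving in one cycle through one of the two double bonds, the two breaking carbon-hydrogen bonds and the forming H10-H9 bond. Before we follow that reasoning further, let us read the drawing slowly, as you would at your desk. The ring has six atoms. C10 carries the dimethylamide group and H10, and across the ring C9 carries H9. C5-C6 and C2-C4 are the two double bonds of the reactant. C10 is joined to C5 and C4, while C9 is joined to C6 and C2. Two bonds break, H10-C10 and C9-H9, and one bond forms, H10-H9.

As drawn, from left to right, this step is a loss of dihydrogen from a cyclohexa-1,4-diene to an arene.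

Now back to the forecaster. It reasoned that the change of the ring into an arene would supply a large driving force. The forecaster argued that the barrier would come from the two carbon-hydrogen bonds, which would have to stretch before H10-H9 gained much strength. It should also cost energy for both hydrogens to lean toward each other across the ring. From this the forecaster inferred a figure for the barrier. The dimethylamide group on C10 was thought to weaken H10-C10 slightly, by conjugation with the developing ring system and by stabilizing partial charge at C10. H10-C10 should therefore be a little more extended than C9-H9 at the transition state. The forecaster expected both carbon-hydrogen bonds to be stretched well past their normal length and still unbroken. The forecaster guessed a separate length for each. The forecaster concluded that a strong driving force and a partly formed H10-H9 bond would make the transition state early.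

Let us take these questions one at a time, and begin with the height. A convention comes first: unless something else is named, an energy here is a free energy (low modes after Grimme, 1 atm) at ωB97M-V/def2-TZVP on geometries from B3LYP-D3(BJ)/def2-SVP in the gas phase, and a barrier is counted from the minimum at the reactant end of the path. The saddle point on this path has a single imaginary frequency of 1463i cm-1. The climb to it comes out as a barrier in free energy (low modes after Grimme, 1 atm) above the minimum at the reactant end of the path at ωB97M-V/def2-TZVP//B3LYP-D3(BJ)/def2-SVP in the gas phase that comes to 45.4 kcal/mol. The blind forecast of 42.0 kcal/mol for the barrier in free energy (low modes after Grimme, 1 atm) above the minimum at the reactant end of the path at ωB97M-V/def2-TZVP//B3LYP-D3(BJ)/def2-SVP in the gas phase was 3.4 kcal/mol too low. For the whole step the computed figure is a reaction energy in free energy (low modes after Grimme, 1 atm) between the minima at the two ends of the path at ωB97M-V/def2-TZVP//B3LYP-D3(BJ)/def2-SVP in the gas phase that comes to -8.8 kcal/mol.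

Next, the geometry, one bond at a time. Take H10-C10. The optimised structures show an H10-C10 distance of 1.10 Å at the reactant end of the path and an H10-C10 distance of 1.49 Å at the transition state. The forecast of 1.56 Å for H10-C10 was 0.07 Å too long, which counts as a hit. Now look at the other ring hydrogen, where the calculation has a C9-H9 distance of 1.11 Å at the reactant end of the path and a C9-H9 distance of 1.50 Å at the transition state. The forecast of 1.52 Å for C9-H9 was 0.02 Å too long, which counts as a hit. Set the two side by side, and H10-C10 at the transition state, 1.49 Å, and C9-H9, 1.50 Å, are about the same. The third bond in play shows an H10-H9 distance of 1.03 Å at the transition state, next to an H10-H9 distance of 0.76 Å at the product end of the path.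

Lengths are one measure, and electrons give us another. Two terms need defining here: the charges are IAO charges and the bond orders are of Wiberg's kind, in the IAO basis, at B3LYP-D3(BJ)/def2-SVP. The three bonds that form or break carry a bond order of 0.42 for H10-H9 at the transition state, a bond order of 0.45 for H10-C10 and a bond order of 0.46 for C9-H9. The bond order of H10-C10 at the transition state, 0.45, and that of C9-H9, 0.46, are about the same. Now walk around the ring itself. The two ring bonds at C10 show a bond order of 1.16 for C10-C5 at the transition state and a bond order of 1.16 for C10-C4. Those at the opposite carbon show a bond order of 1.19 for C6-C9 and a bond order of 1.19 for C9-C2. The two bonds drawn double show a bond order of 1.71 for C5-C6 and a bond order of 1.71 for C2-C4.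

What about the charges on the atoms that part company? The departing pair appears as H10 with a charge of 0.17 e at the reactant end of the path, beside H10 with a charge of 0.06 e at the transition state. Its partner appears as H9 with a charge of 0.14 e at the reactant end of the path, beside H9 with a charge of 0.04 e at the transition state. On the carbon bearing the amide we meet C10 with a charge of -0.16 e at the reactant end of the path, beside C10 with a charge of -0.06 e at the transition state. Across the ring we meet C9 with a charge of -0.25 e at the reactant end of the path, beside C9 with a charge of -0.16 e at the transition state.

Then there is the motion across the saddle point. H10-H9 makes up 46% of the stretching of the three forming and breaking bonds in the imaginary mode. H10-C10 makes up 28% of the stretching of the three forming and breaking bonds in the imaginary mode. C9-H9 makes up 26% of the stretching of the three forming and breaking bonds in the imaginary mode. Along the path the bonds change in one stage. In the ring, along the path C9-H9 and H10-C10 change together. The step has a synchronicity of 0.95 at the transition state.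

Finally, how far have the bonds come at the top of the climb? H10-H9 has made 43% of its change in bond order at the transition state. H10-C10 has made 50% of its change in bond order. C9-H9 has made 50% of its change in bond order. C9-H9 and H10-C10 are about equally far along at the transition state. The three forming and breaking bonds have made 48% of their change in bond order on average at the transition state. The blind forecast that the transition state would be early does not hold: this is a central transition state.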